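In `C[Si](C)(C)O[C:2]1=[CH:4][C@H:1](C)[O:5]1>>C[Si](C)(C)O[C:2](/[CH:4]=[CH:1]/C)=[O:5]`, a trimethylsilyloxy group sits on C2, the carbon that also carries the ring oxygen O5, and a methyl group sits on C1, the stereocentre on the other side of O5. C4 bears one hydrogen and links C1 to C2. The reactant is a four-membered ring of three carbons and one oxygen. As drawn, from left to right, this step is a four-electron ring opening of a 2H-oxete. O5-C1 breaks, which opens the ring. O5-C2 rises to a double bond, C2-C4 drops to a single bond and C4-C1 rises to a double bond, so C2 ends as the carbonyl carbon of an ester that still bears the trimethylsilyloxy group. How high is the saddle point between these two structures? Does that height stay the same from one kind of energy to the next? And where does the step end relative to the reactant?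

What follows is electronic energy at ωB97M-V/def2-TZVP on geometries from B3LYP-D3(BJ)/def2-SVP in the gas phase wherever nothing else is named, with each barrier counted from the reactant at its lowest located minimum. On that footing the calculation finds a 20.7 kcal/mol barrier in electronic energy above the reactant at its lowest located minimum at ωB97M-V/def2-TZVP//B3LYP-D3(BJ)/def2-SVP in the gas phase. This is the bare figure, and the same saddle point carries other figures once vibrations enter the count. The first correction brings an 18.8 kcal/mol barrier in electronic energy with zero-point energy above the reactant at its lowest located minimum at ωB97M-V/def2-TZVP//B3LYP-D3(BJ)/def2-SVP in the gas phase. Going from electronic energy to electronic energy with zero-point energy at B3LYP-D3(BJ)/def2-SVP in the gas phase lowers the barrier, counted from the reactant at its lowest located minimum, by 1.9 kcal/mol. The step then has a 19.0 kcal/mol barrier in enthalpy above the reactant at its lowest located minimum at ωB97M-V/def2-TZVP//B3LYP-D3(BJ)/def2-SVP in the gas phase. Going from electronic energy to enthalpy at B3LYP-D3(BJ)/def2-SVP in the gas phase lowers the barrier, counted from the reactant at its lowest located minimum, by 1.7 kcal/mol. The next kind of energy gives an 18.0 kcal/mol barrier in free energy (harmonic, 1 atm) above the reactant at its lowest located minimum at ωB97M-V/def2-TZVP//B3LYP-D3(BJ)/def2-SVP in the gas phase. Going from electronic energy to free energy (harmonic, 1 atm) at B3LYP-D3(BJ)/def2-SVP in the gas phase lowers the barrier, counted from the reactant at its lowest located minimum, by 2.6 kcal/mol.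

The treatment of low modes after Grimme gives each vibration an entropy between that of a harmonic oscillator and that of a free rotor, the softer the vibration, the closer to the rotor, while zero-point energy and enthalpy stay harmonic. With this treatment the step has an 18.4 kcal/mol barrier in free energy (low modes after Grimme, 1 atm) above the reactant at its lowest located minimum at ωB97M-V/def2-TZVP//B3LYP-D3(BJ)/def2-SVP in the gas phase. The standard state is the last item to vary. The harmonic treatment then gives an 18.0 kcal/mol barrier in free energy (harmonic, 1 M) above the reactant at its lowest located minimum at ωB97M-V/def2-TZVP//B3LYP-D3(BJ)/def2-SVP in the gas phase. The treatment of low modes after Grimme gives an 18.4 kcal/mol barrier in free energy (low modes after Grimme, 1 M) above the reactant at its lowest located minimum at ωB97M-V/def2-TZVP//B3LYP-D3(BJ)/def2-SVP in the gas phase.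

What remains is the end of the step. The step shows a reaction energy in electronic energy between the minima at the two ends of the path at B3LYP-D3(BJ)/def2-SVP in the gas phase that comes to -40.3 kcal/mol. It also shows a reaction energy in electronic energy between the minima at the two ends of the path at ωB97M-V/def2-TZVP//B3LYP-D3(BJ)/def2-SVP in the gas phase that comes to -37.2 kcal/mol.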